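In `[CH:3]#[N+:4][NH-:7].C1CC[C:2](C2OCCO2)=[CH:8]C1>>C1CC[C@@:2]2(C3OCCO3)[CH:3]=[N:4][NH:7][C@H:8]2C1` the bonds to be made are C3-C2 and N7-C8. The step drawn here, read from left to right, is a 1,3-dipolar cycloaddition of a nitrile imine to an alkene. No bond is lost outright: C2-C8, drawn double in the ring alkene, drops to a single bond, and C3-N4, drawn triple on the left, stands double on the right. The left-hand three-atom unit carries a formal positive charge on N4 and a formal negative charge on N7, while the product carries no formal charge. C2 keeps its ring with two oxygens, and C2 and C8 now belong to two rings, the old six-membered carbocycle and a new five-membered ring of C2, C3, N4, N7 and C8.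

The saddle point, where the reacting atoms form a ring of five atoms, and the minima on both sides were optimised at B3LYP-D3(BJ)/def2-SVP, and every other level here is a single point on those geometries. How high is the barrier at each level, and how far does each level stand from the geometry's own? Unless something else is named, an energy here is an electronic energy at B3LYP-D3(BJ)/def2-SVP in the gas phase and a barrier is counted from the separated molecules.

The starting point is a barrier that comes to 6.7 kcal/mol in electronic energy above the separated molecules at B3LYP-D3(BJ)/def2-SVP in the gas phase. A change of basis set alone gives a barrier that comes to 9.5 kcal/mol in electronic energy above the separated molecules at B3LYP-D3(BJ)/def2-TZVP//B3LYP-D3(BJ)/def2-SVP in the gas phase. Another functional on that basis set gives a barrier that comes to 12.2 kcal/mol in electronic energy above the separated molecules at M06-2X/def2-TZVP//B3LYP-D3(BJ)/def2-SVP in the gas phase. The next functional on that basis set brings a barrier that comes to 10.2 kcal/mol in electronic energy above the separated molecules at ωB97M-V/def2-TZVP//B3LYP-D3(BJ)/def2-SVP in the gas phase. The last level changes both functional and basis set, and with it the calculation arrives at a barrier that comes to 10.3 kcal/mol in electronic energy above the separated molecules at ωB97X-D/6-311+G(d,p)//B3LYP-D3(BJ)/def2-SVP in the gas phase.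

What separates the two sides of the step? The levels, in the same order, begin with a -62.8 kcal/mol reaction energy in electronic energy between the separate, relaxed molecules of the two sides at B3LYP-D3(BJ)/def2-SVP in the gas phase. The change of basis set brings a -55.8 kcal/mol reaction energy in electronic energy between the separate, relaxed molecules of the two sides at B3LYP-D3(BJ)/def2-TZVP//B3LYP-D3(BJ)/def2-SVP in the gas phase. Next stands a -64.7 kcal/mol reaction energy in electronic energy between the separate, relaxed molecules of the two sides at M06-2X/def2-TZVP//B3LYP-D3(BJ)/def2-SVP in the gas phase. The following level has a -68.5 kcal/mol reaction energy in electronic energy between the separate, relaxed molecules of the two sides at ωB97M-V/def2-TZVP//B3LYP-D3(BJ)/def2-SVP in the gas phase. The last one has a -68.5 kcal/mol reaction energy in electronic energy between the separate, relaxed molecules of the two sides at ωB97X-D/6-311+G(d,p)//B3LYP-D3(BJ)/def2-SVP in the gas phase.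

Now the shifts of the barrier, level by level. For the change of basis set, set against B3LYP-D3(BJ)/def2-SVP, B3LYP-D3(BJ)/def2-TZVP//B3LYP-D3(BJ)/def2-SVP raises the barrier, counted from the separated molecules, by 2.8 kcal/mol; both barriers are in electronic energy in the gas phase. For the second functional, set against B3LYP-D3(BJ)/def2-SVP, M06-2X/def2-TZVP//B3LYP-D3(BJ)/def2-SVP raises the barrier, counted from the separated molecules, by 5.5 kcal/mol; both barriers are in electronic energy in the gas phase. For the third, set against B3LYP-D3(BJ)/def2-SVP, ωB97M-V/def2-TZVP//B3LYP-D3(BJ)/def2-SVP raises the barrier, counted from the separated molecules, by 3.5 kcal/mol; both barriers are in electronic energy in the gas phase. For the last level, set against B3LYP-D3(BJ)/def2-SVP, ωB97X-D/6-311+G(d,p)//B3LYP-D3(BJ)/def2-SVP raises the barrier, counted from the separated molecules, by 3.6 kcal/mol; both barriers are in electronic energy in the gas phase.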